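`O=[c:7]1[o:3][c:4](-c2ccc(Cl)cc2)[n:6][s:2]1>>O=[C:7]=[O:3].Clc1ccc([C:4]#[N+:6][S-:2])cc1`

`O=[c:7]1[o:3][c:4](C2OCCO2)[n:6][s:2]1>>O=[C:7]=[O:3].C1COC([C:4]#[N+:6][S-:2])O1`

The two reactions drawn here belong to one class: read from left to right, each is a loss of carbon dioxide from a 1,3,4-oxathiazol-2-one to a nitrile sulfide.

The single change between the two structures is the group on C4, which is a 4-chlorophenyl group in the 4-chlorophenyl member and a 1,3-dioxolan-2-yl group in the 1,3-dioxolan-2-yl member. The 4-chlorophenyl group is a benzene ring with chlorine para to the point of attachment; the 1,3-dioxolan-2-yl group is a saturated five-membered ring with two oxygen atoms, bound through the carbon that stands between them. The rest of both reactants is one and the same: a five-membered heterocycle of one sulfur, one nitrogen, one oxygen and two carbons, with an exocyclic oxygen doubly bonded to one ring carbon. Going round the ring, C7 carries that carbonyl oxygen and is bonded to O3 and S2, C4 is bonded to O3 and N6, and N6 is bonded to S2. In both reactions C4-O3 and S2-C7 break, and no new bond forms. C7-O3 rises to a double bond, and C4-N6 is drawn as a triple bond in the product. The changed group stands directly on C4, an atom that loses a bond. The products are carbon dioxide, built from C7, O3 and the carbonyl oxygen, and a nitrile sulfide, the chain C4, N6, S2, with positive charge on N6, negative charge on S2 and the member's group on C4.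

At 1.0 kcal/mol or less a gap counts as too close to call; no structure is optimised anew for the other kind of energy: geometries and harmonic frequencies are those of B3LYP-D3(BJ)/def2-SVP; the level and the medium stay the same throughout: B3LYP-D3(BJ)/def2-SVP, in the gas phase; a barrier means, for both members, the height above the reactant at its lowest located minimum; zero-point-corrected means that the zero-point energy of the harmonic vibrations is added to the electronic energy. In electronic energy the calculation gives 34.2 kcal/mol for the 4-chlorophenyl member and 37.1 kcal/mol for the 1,3-dioxolan-2-yl member; the 4-chlorophenyl member's is the lower by 2.9 kcal/mol. In the zero-point-corrected energy the barrier is 32.2 kcal/mol for the 4-chlorophenyl member and 35.0 kcal/mol for the 1,3-dioxolan-2-yl member; between the two lies a gap of 2.8 kcal/mol, the 4-chlorophenyl member being the lower. From electronic energy to the zero-point-corrected energy the 4-chlorophenyl member's barrier moves by -2.0 kcal/mol and the 1,3-dioxolan-2-yl member's by -2.1 kcal/mol: the gap (the 1,3-dioxolan-2-yl member's barrier less the 4-chlorophenyl member's) goes from +2.9 kcal/mol to +2.8 kcal/mol and so moves by 0.1 kcal/mol. With 189 pairs of 157 reactions of this class counted, barriers move by 2.1 kcal/mol in the median, gaps by 0.1 kcal/mol, each taken without its sign; in eight of ten pairs the gap moves by 0.1 kcal/mol at most; the order that is called in electronic energy, in 73 pairs, stands in the zero-point-corrected energy in 69, is turned round in none and is too close to call in 4; the count takes in this pair too. With a further pair of the class in view, the gap in electronic energy carries over to the zero-point-corrected energy as it is, within 0.1 kcal/mol in eight cases of ten; a single barrier is another matter: its median move, 2.1 kcal/mol, is at least twice the gap's, 0.1 kcal/mol; none of these numbers says how accurate the harmonic treatment is. For this pair the gap's move is 0.1 kcal/mol: within the 0.1 kcal/mol that covers eight cases of ten; the 4-chlorophenyl member has the lower barrier in electronic energy and in the zero-point-corrected energy alike: the order holds.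

How often such an estimate holds was counted on some computed cases of the class; for further cases it may hold less often.

Outside that comparison, on the same geometries, the more reliable ωB97M-V/def2-TZVP gives electronic barriers of 42.0 kcal/mol for the 4-chlorophenyl member and 44.4 kcal/mol for the 1,3-dioxolan-2-yl member.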